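What sits on the reacting atoms in `Br[C:1]([CH:2]=[CH2:5])=[CH2:6].c1cc(C[CH:4]=[O:3])co1>>Br[C:1]1=[CH:2][CH2:5][C@H:4](Cc2ccoc2)[O:3][CH2:6]1`? C1 carries a bromine and stands between C2 and C6, while C5 and C6 are the methylene ends of the diene. C4 is the aldehyde carbon, double-bonded to O3, and it carries a methylene that leads to a furan ring. The step drawn here, read from left to right, is a hetero-Diels-Alder reaction of a diene with a heterodienophile. The drawing demands that C5-C4 and C6-O3 form, and a ring of six atoms closes. C2-C1 rises to a double bond. C5-C2, C1-C6 and C4-O3 each drop to a single bond. The saddle point in question is the endo one.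

How hard should this be? The forecaster reasoned that a simple aliphatic aldehyde would be a poor dienophile, since no withdrawing group on its carbonyl carbon would lower the empty orbital. It thought the bromine would help the orbital match only a little. An uncatalysed addition in the gas phase should then have a barrier above that of the all-carbon case with a simple alkene. The forecaster reasoned that turning two pi bonds into two sigma bonds would release energy. It expected less release than in an all-carbon cycloaddition, since the carbonyl pi bond would be strong.

Before any number can be weighed, its terms must be fixed: the level is ωB97M-V/def2-TZVP//B3LYP-D3(BJ)/def2-SVP in the gas phase, the energies are given in electronic energy and a barrier is counted from the separated molecules, unless something else is named. The calculation finds a barrier that comes to 25.4 kcal/mol in electronic energy above the separated molecules at ωB97M-V/def2-TZVP//B3LYP-D3(BJ)/def2-SVP in the gas phase. As to the climb, the blind forecast of 31.0 kcal/mol for the barrier in electronic energy above the separated molecules at ωB97M-V/def2-TZVP//B3LYP-D3(BJ)/def2-SVP in the gas phase proved 5.6 kcal/mol too high.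

But is a bare electronic energy the quantity to quote? Adding zero-point vibrations gives a barrier that comes to 27.6 kcal/mol in electronic energy with zero-point energy above the separated molecules at ωB97M-V/def2-TZVP//B3LYP-D3(BJ)/def2-SVP in the gas phase. Thermal terms bring a barrier that comes to 26.7 kcal/mol in enthalpy above the separated molecules at ωB97M-V/def2-TZVP//B3LYP-D3(BJ)/def2-SVP in the gas phase. The free energy of activation is the difference in Gibbs free energy between the saddle point and the separated reactants, at a chosen temperature and standard state. Here the saddle point stands at a barrier that comes to 41.5 kcal/mol in free energy (harmonic, 1 atm) above the separated molecules at ωB97M-V/def2-TZVP//B3LYP-D3(BJ)/def2-SVP in the gas phase. What of the low modes? Their treatment yields a barrier that comes to 42.2 kcal/mol in free energy (low modes after Grimme, 1 atm) above the separated molecules at ωB97M-V/def2-TZVP//B3LYP-D3(BJ)/def2-SVP in the gas phase. And the standard state? Its change alone gives a barrier that comes to 39.6 kcal/mol in free energy (harmonic, 1 M) above the separated molecules at ωB97M-V/def2-TZVP//B3LYP-D3(BJ)/def2-SVP in the gas phase. With both choices made, the answer is a barrier that comes to 40.3 kcal/mol in free energy (low modes after Grimme, 1 M) above the separated molecules at ωB97M-V/def2-TZVP//B3LYP-D3(BJ)/def2-SVP in the gas phase.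

Then the functional and basis must be questioned too. Keeping the structures of the saddle point and of the minima on both sides as B3LYP-D3(BJ)/def2-SVP gave them, the barrier in electronic energy above the separated molecules in the gas phase is 19.2 kcal/mol at B3LYP-D3(BJ)/def2-SVP, 29.2 kcal/mol at B3LYP/6-31G(d), 22.7 kcal/mol at ωB97X-D/def2-SVP, 26.4 kcal/mol at ωB97X-D/def2-TZVP and 25.4 kcal/mol at ωB97M-V/def2-TZVP. Each shift can be asked for on its own. In electronic energy in the gas phase, the change from B3LYP-D3(BJ)/def2-SVP to B3LYP/6-31G(d)//B3LYP-D3(BJ)/def2-SVP raises the barrier, counted from the separated molecules, by 10.0 kcal/mol. In electronic energy in the gas phase, the change from B3LYP-D3(BJ)/def2-SVP to ωB97X-D/def2-SVP//B3LYP-D3(BJ)/def2-SVP raises the barrier, counted from the separated molecules, by 3.5 kcal/mol. In electronic energy in the gas phase, the change from B3LYP-D3(BJ)/def2-SVP to ωB97X-D/def2-TZVP//B3LYP-D3(BJ)/def2-SVP raises the barrier, counted from the separated molecules, by 7.2 kcal/mol.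

Where does the step lead? The path ends with a reaction energy of -19.7 kcal/mol in electronic energy between the minima at the two ends of the path at ωB97M-V/def2-TZVP//B3LYP-D3(BJ)/def2-SVP in the gas phase. Its geometry level shows a reaction energy of -18.4 kcal/mol in electronic energy between the minima at the two ends of the path at B3LYP-D3(BJ)/def2-SVP in the gas phase. The relaxed molecules give a reaction energy of -29.6 kcal/mol in electronic energy between the separate, relaxed molecules of the two sides at ωB97M-V/def2-TZVP//B3LYP-D3(BJ)/def2-SVP in the gas phase. For the overall balance, the blind forecast of -17.0 kcal/mol for the reaction energy in electronic energy between the separate, relaxed molecules of the two sides at ωB97M-V/def2-TZVP//B3LYP-D3(BJ)/def2-SVP in the gas phase proved 12.6 kcal/mol too high.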